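I start with what is drawn. The reactant is `CN(O)N=C=O`, with labels `O=[C:7]=[N:5][N:8](O)[CH3:3]`. N8 carries three things: a hydroxyl group, the methyl carbon C3, and the neighbouring nitrogen N5. N5 is doubly bonded to C7, and C7 is doubly bonded to an oxygen as well. The product is `[CH3:3][N:5]1[C:7](=O)[N:8]1O`. There C7, N5 and N8 make a ring of three atoms, the carbonyl oxygen still sits on C7, the hydroxyl group still sits on N8, and the methyl group now sits on N5.

I list the changes. N8-C7 forms. C3-N5 forms. C3-N8 breaks. The double bond N5-C7 drops to a single bond. The four reacting atoms C3, N5, C7 and N8 make up the ring of four atoms at the transition state.

What would one expect without any number? The forecaster reasoned that both motions are demanding. It reasoned that the small ring with its carbonyl should be costly to make. It thought that a saturated carbon moving between two nitrogens should be costly too, since a methyl group would bring no lone pair to support a bridged arrangement. The barrier was therefore expected to be very large. On the sequence, the forecaster argued that N8 with its lone pair should close onto C7 at the start, and that the methyl transfer should be the highest event. The forecaster concluded that the transition state would come late, with the ring almost closed and the methyl group in transfer. The forecaster expected that the path would run in two stages.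

Now I walk the path. Two conventions before anything else: bond orders are Wiberg bond orders in the IAO basis, and energies are given in electronic energy at B3LYP-D3(BJ)/def2-SVP in the gas phase, unless something else is named, and a barrier is counted from the minimum at the reactant end of the path.

I stop at a point on the climb and look at the ring-closing contact and at where the methyl carbon is held. 23% into the stretch of the path in which the bonds change, the electronic energy at B3LYP-D3(BJ)/def2-SVP in the gas phase stands at 50.3 kcal/mol above the minimum at the reactant end of the path; N8-C7 is 1.69 Å long (bond order 0.48), C3-N5 is 2.27 Å long (0.02), C3-N8 is 1.51 Å long (0.96). The closing bond has its own marker on the path: N8-C7 is half changed at 24% of the stretch of the path in which the bonds change.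

Next I ask where the methyl carbon lets go of N8. C3-N8 is half changed at 63% of that stretch. The sequence of these two: the blind forecast that N8-C7 would change before C3-N8 along the path holds: along the path N8-C7 changes before C3-N8.

Where is the top? The transition state comes at 64% of the stretch of the path in which the bonds change. I look at all three bonds there. 64% into the stretch of the path in which the bonds change, the electronic energy at B3LYP-D3(BJ)/def2-SVP in the gas phase stands at 89.2 kcal/mol above the minimum at the reactant end of the path; N8-C7 is 1.47 Å long (bond order 0.83), C3-N5 is 1.96 Å long (0.45), C3-N8 is 1.93 Å long (0.50). As to the position of the saddle point, the blind forecast that the transition state would be late holds: judged by how far the bond changes have come, the transition state is late.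

How high is it? For the climb the calculation gives a barrier in electronic energy above the minimum at the reactant end of the path at B3LYP-D3(BJ)/def2-SVP in the gas phase that comes to 89.2 kcal/mol. The same geometries re-evaluated yield a barrier in electronic energy above the minimum at the reactant end of the path at ωB97M-V/def2-TZVP//B3LYP-D3(BJ)/def2-SVP in the gas phase that comes to 87.8 kcal/mol. Against that height, the blind forecast of 55.0 kcal/mol for the barrier in electronic energy above the minimum at the reactant end of the path at B3LYP-D3(BJ)/def2-SVP in the gas phase was 34.2 kcal/mol too low.

Then the shape of the profile. The blind forecast that the path would run in two stages does not hold: the path runs in one stage.

I go on to the product end and check where the methyl carbon is attached now. 98% into the stretch of the path in which the bonds change, the electronic energy at B3LYP-D3(BJ)/def2-SVP in the gas phase stands at 61.2 kcal/mol above the minimum at the reactant end of the path; N8-C7 is 1.43 Å long (bond order 0.88), C3-N5 is 1.57 Å long (0.92), C3-N8 is 2.22 Å long (0.06).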